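The forecaster could see the drawn step and the bonds that change, and nothing computed: no energy, no distance, no charge. I start where it started, with the drawing. I write the step out in full. The step is `C[C:9](C)=[S+:8][O-:3].CC(C)[C:2]#[CH:1]>>CC(C)[C:2]1=[CH:1][C:9](C)(C)[S:8][O:3]1`. The step drawn here, read from left to right, is a 1,3-dipolar cycloaddition of a sulfine (a thiocarbonyl oxide) to an alkyne. Partner A is `C[C:9](C)=[S+:8][O-:3]`, which bears O3, S8 and C9, and partner B is `[CH:1]#[C:2]C(C)C`, which bears C1 and C2.

I read the atoms one by one. C9 bears two methyl groups and a double bond to S8. S8 bears O3. S8 carries a formal positive charge and O3 a formal negative one. C1 is the terminal alkyne carbon, with its hydrogen. C2 bears the isopropyl group. Two bonds form: C9-C1 and O3-C2. C9-S8 drops to a single bond, and C1-C2 drops from a triple to a double bond. The drawn product has a ring of five atoms: C1, C2, O3, S8 and C9.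

Now I follow the forecaster's line. The forecaster reasoned that the alkyne was unactivated and carried only an alkyl group. It thought the alkyne carbons would have to distort from linearity. It judged sulfines to be reasonably reactive dipoles. From these points the forecaster guessed a figure for the barrier. The forecaster argued that two strong new bonds would replace weaker pi bonds. It concluded that the reaction should be strongly exothermic. It inferred that the transition state should be early, with both forming bonds still long. The forecaster expected C9-C1 to be the shorter of the two, since it took C9 for the nucleophilic end and C1 for the electrophilic site, a premise that is probably mistaken: the nucleophilic end is usually the oxygen in a sulfine and the terminal carbon in an alkyl alkyne. On that premise it thought oxygen would be the weaker partner, so O3-C2 should stay the longer.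

I turn to the calculation, and I take the energy to begin with. Energies are given in electronic energy at ωB97M-V/def2-TZVP//B3LYP-D3(BJ)/def2-SVP in the gas phase, unless something else is named, and a barrier is counted from the separated molecules. The barrier in electronic energy above the separated molecules in the gas phase, always with the saddle point and the minima on both sides as optimised at B3LYP-D3(BJ)/def2-SVP, comes to 12.5 kcal/mol at B3LYP-D3(BJ)/def2-SVP, 11.9 kcal/mol at B3LYP-D3(BJ)/6-31G(d), 17.7 kcal/mol at M06-2X/6-311+G(d,p), 25.4 kcal/mol at ωB97X-D/def2-TZVP and 22.5 kcal/mol at ωB97M-V/def2-TZVP. The blind forecast of 24.0 kcal/mol for the barrier in electronic energy above the separated molecules at ωB97M-V/def2-TZVP//B3LYP-D3(BJ)/def2-SVP in the gas phase was 1.5 kcal/mol too high, which counts as a hit. The step as a whole comes to a -49.6 kcal/mol reaction energy in electronic energy between the separate, relaxed molecules of the two sides at ωB97M-V/def2-TZVP//B3LYP-D3(BJ)/def2-SVP in the gas phase.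

How is the cost of the climb shared between the partners? The electronic distortion energy of partner A at B3LYP-D3(BJ)/def2-SVP in the gas phase, 16.4 kcal/mol, is larger than that of partner B, 9.5 kcal/mol. Against that stands an electronic interaction energy of -13.5 kcal/mol between the two distorted partners at the transition state at B3LYP-D3(BJ)/def2-SVP in the gas phase.

Next I look at the frontier orbitals. The gap from the HOMO of partner A to the LUMO of partner B at B3LYP-D3(BJ)/def2-SVP, 7.4 eV, is larger than the gap from the HOMO of partner B to the LUMO of partner A at B3LYP-D3(BJ)/def2-SVP, 5.5 eV. I want the direction of charge flow as well. By bond order is meant the Wiberg bond order in the IAO basis, by charge the IAO charge, at B3LYP-D3(BJ)/def2-SVP. Partner B has given up 0.05 e of charge at the transition state, and partner A has taken up 0.05 e of charge at the transition state.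

Now the geometry of the saddle point, one contact at a time. The optimised structure has a C9-C1 distance of 2.15 Å at the transition state. The forecast of 2.18 Å for C9-C1 was 0.03 Å too long, which counts as a hit. The oxygen end of the ring shows an O3-C2 distance of 2.28 Å. The forecast of 2.36 Å for O3-C2 was 0.08 Å too long, which counts as a hit.

That leaves the look of the transition state. Along the path the bonds change in one stage. I note a synchronicity of 0.77 at the transition state. How far have the bonds come? The saddle point carries C9-C1 with a bond order of 0.37 at the transition state and O3-C2 with a bond order of 0.25. C9-C1 stands at 37% of its change in bond order, and O3-C2 stands at 23% of its change in bond order. The two forming bonds have made 30% of their change in bond order on average. The blind forecast that the transition state would be early holds: this is an early transition state.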